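The substituents on the reacting atoms of these two molecules can be read straight from the structures. In `Cc1cccc([C:4]#[N+:2][S-:6])c1`, C4 carries a benzene ring, and that ring bears a methyl group in the meta position relative to C4. C4 is bound to N2, which is bound in turn to S6, and this three-atom chain ends at S6, which bears no further substituent. The formal charges stand on neighbouring atoms: plus on N2, minus on S6. The second molecule, `[CH:3]#[C:7]SC`, has a carbon-carbon triple bond between C7 and C3. C7 carries a methylthio group, joined through its sulfur atom, while C3 carries one hydrogen. The two ends of the triple bond differ as drawn, and so do the two ends of the three-atom chain, which leaves two ways of pairing them.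

The reaction as drawn is `Cc1cccc([C:4]#[N+:2][S-:6])c1.CS[C:7]#[CH:3]>>CS[c:7]1[s:6][n:2][c:4](-c2cccc(C)c2)[cH:3]1`. In this pairing, two new bonds form, C4-C3 and S6-C7, and no bond breaks. C4-N2 and C3-C7, each a triple bond as drawn in the reactants, end as bonds of the new ring.

The product, `CS[c:7]1[cH:3][c:4](-c2cccc(C)c2)[n:2][s:6]1`, is an isothiazole, a five-membered ring that holds one sulfur and one nitrogen atom side by side. Going round it, the ring atoms are S6, N2, C4, C3 and C7, and C7 closes back onto S6. The formal charges of N2 and S6 are gone from the drawing. The methyl-bearing benzene ring stays on C4, next to N2. The hydrogen stays on C3, between C4 and C7. The methylthio group stays on C7, next to S6.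

As drawn, this reaction is a 1,3-dipolar cycloaddition of a nitrile sulfide to an alkyne; a card of that class is counted over 41 such reactions that we have computed ourselves, each with a path that joins its two ends; all of them are computed here along the path that bonds the substituted carbon of the alkyne to the sulfur end of the dipole, and pair a nitrile sulfide with a terminal alkyne. A barrier counts from the separated molecules; all energies are electronic, at ωB97M-V/def2-TZVP//B3LYP-D3(BJ)/def2-SVP in the gas phase. The card's barriers have a median of 8.4 kcal/mol; eight of ten lie between 5.6 kcal/mol and 11.5 kcal/mol. The card's test on itself: each member is left out in turn and given the median of the others; the mean absolute error is 1.9 kcal/mol, and 44% of the estimates lie within two kcal/mol. Made without this reaction, the estimate is 8.4 kcal/mol. The barrier from the calculation itself is 10.0 kcal/mol. Among the card's barriers this one lies inside the span that holds eight of ten. At 1.6 kcal/mol too low, the estimate's miss is about as large as the card's mean error of 1.9 kcal/mol. At the saddle point, C4-C3: between 2.16 Å and 2.36 Å in eight of ten of the card's reactions, 2.24 Å by the card's estimate, 2.24 Å in the calculation; S6-C7: between 2.71 Å and 3.32 Å in eight of ten of the card's reactions, 2.85 Å by the card's estimate, 2.83 Å in the calculation. As judged by how far its bonds have changed, the saddle point is early.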